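`C[C:5](C)([CH2:6]C#N)[N+:1](C)(C)[O-:2]`

The bonds to look for are H6-O2, H6-C6 and C5-N1, all three in the reaction as drawn: `C[C:5](C)([CH2:6]C#N)[N+:1](C)(C)[O-:2]>>C[C:5](C)=[CH:6]C#N.C[N:1](C)[OH:2]`. As drawn, from left to right, this step is a Cope elimination. What is the starting molecule? It is an amine oxide, overall neutral: N1 carries a formal plus charge and O2, bonded to it, a formal minus charge. Beside O2, N1 bears two methyl groups and C5. What sits on C5? It holds N1, two methyl groups and C6, and no hydrogen. And on C6? This methylene carbon bears H6, a second hydrogen and the cyano group. Now the changes. H6-O2 forms, and H6-C6 breaks. C5-N1 breaks in the same step, and the two formal charges are gone. What comes out? Two neutral molecules. In the first, an unsaturated nitrile, C6-C5 rises to a double bond; C5 now bears only its two methyl groups beside that bond, and C6 its one hydrogen and the cyano group. The second is a hydroxylamine, with the former H6 now on O2.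

Measured from the reactant at its lowest located minimum, the two barriers share one level, B3LYP-D3(BJ)/def2-SVP, which also gave geometries and harmonic frequencies; the gas counts as ideal, 1 atm, 298.15 K; in this class one molecule passes through the saddle point. To the electronic barrier are added the changes in zero-point energy and thermal enthalpy and the entropy term, which is minus the temperature times the change in entropy. This step has an electronic barrier of 10.9 kcal/mol; in free energy it stands at 7.0 kcal/mol: a correction of -3.9 kcal/mol. The entropy term alone comes to -0.4 kcal/mol: a single molecule keeps its translation and nearly all its rotation on the way to the saddle point. 86 steps of the class are counted: their median correction is -4.5 kcal/mol, and four of five run from -5.5 kcal/mol to -3.5 kcal/mol; this step's correction lies inside that range. Once 4.5 kcal/mol was taken off, the electronic barrier came within the margin, 1.0 kcal/mol, of the barrier in free energy in at least four of five counted steps; estimate a further step likewise. For this step the median correction gives 6.4 kcal/mol, the computed barrier 7.0 kcal/mol: a gap of 0.6 kcal/mol, inside the margin.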